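`FC(F)(F)OC[C:5]1([Cl:1])[N:4]=[N:2]1>>FC(F)(F)OC[C:5][Cl:1].[N:4]#[N:2]`

`CC(C)OC[C:5]1([Cl:1])[N:4]=[N:2]1>>CC(C)OC[C:5][Cl:1].[N:4]#[N:2]`

The two reactions shown share their class: either one, taken from left to right as drawn, is a loss of dinitrogen from a diazirine to a carbene.

Single change between the two structures: the trifluoromethoxy member has a trifluoromethoxy group where the isopropoxy member has an isopropoxy group. Left-hand side, for each member: one molecule, a three-membered diazirine ring. Labels to keep straight: C5 is the ring carbon, bonded to N2 and N4, and those two nitrogens share a double bond. C5 also carries Cl1 and a methylene carbon. Right-hand side, for each member: two separate molecules, dinitrogen and a carbene. Bond changes, identical in both reactions: C5-N4 breaks and C5-N2 breaks, which opens the ring. N4-N2 is double on the left and triple on the right, in the free dinitrogen. No bond on the right joins two atoms that are unbonded on the left. In the carbene, C5 has two bonds, to Cl1 and to the methylene carbon. The changed group sits on that methylene carbon, through its oxygen, on both sides of each reaction. That places it further off: it is on no atom whose bonds change and next to none, with the methylene carbon between its oxygen and C5.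

For both members the reaction energy is taken between the separate, relaxed molecules of the two sides, right-hand side less left-hand side; the reaction energies compared are electronic ones, for the gas phase; which member has the lower, that is the more negative, reaction energy is said only for differences above 1.0 kcal/mol; the structures of reactants and products were optimised once, at B3LYP-D3(BJ)/def2-SVP, and both levels use them.

At B3LYP-D3(BJ)/def2-SVP the reaction energy of the trifluoromethoxy member is 11.7 kcal/mol and that of the isopropoxy member 13.5 kcal/mol, so that the trifluoromethoxy member lies 1.8 kcal/mol lower.

The trifluoromethoxy member has a reaction energy of 3.6 kcal/mol at B3LYP-D3(BJ)/def2-TZVP, the isopropoxy member one of 5.8 kcal/mol, so that the trifluoromethoxy member lies 2.2 kcal/mol lower.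

Subtracting the trifluoromethoxy member's reaction energy from the isopropoxy member's gives the energy of a formal exchange: the isopropoxy member's reaction forwards, the trifluoromethoxy member's backwards.

The trifluoromethoxy member's reaction energy shifts by -8.1 kcal/mol between B3LYP-D3(BJ)/def2-SVP and B3LYP-D3(BJ)/def2-TZVP; the isopropoxy member's shifts by -7.7 kcal/mol: the difference goes from +1.8 kcal/mol to +2.2 kcal/mol, a change of 0.4 kcal/mol.

From 78 reactions of this class 102 pairs were formed and counted: a pair's difference changes by a median of 0.4 kcal/mol, against 7.7 kcal/mol for a reaction energy alone, both as sizes; in eight pairs out of ten the change is 0.8 kcal/mol or less; of 64 pairs with a lower member at B3LYP-D3(BJ)/def2-SVP, that member is still the lower at B3LYP-D3(BJ)/def2-TZVP in 55, the other one in none, and the call is too close in 9; the pairs counted for the class include this pair.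

Given a further pair from this class, no correction is applied: the difference at B3LYP-D3(BJ)/def2-SVP is taken over at B3LYP-D3(BJ)/def2-TZVP, and eight times out of ten that misses by 0.8 kcal/mol or less; the lower member stays the lower in 55 of 64 pairs that can be ranked; one reaction energy alone shifts by 7.7 kcal/mol in the median, at least double the 0.4 kcal/mol of a difference; the 0.8 kcal/mol reflects how the differences scatter, not how accurate either level is.

This pair: a change of 0.4 kcal/mol in the difference, within the 0.8 kcal/mol that covers eight pairs in ten; the trifluoromethoxy member stays the lower member, at B3LYP-D3(BJ)/def2-SVP and at B3LYP-D3(BJ)/def2-TZVP.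

How often such an estimate holds was counted on some computed cases of the class; for further cases it may hold less often.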